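`CC[C:3](=O)[O:1]/[C:2](C)=[N:4]/c1cc(F)cc(F)c1`

I look at the drawing. C3 is a carbonyl carbon and carries an ethyl group. A single bond joins it to O1, and O1 links it to C2. C2 carries a methyl group and is double-bonded to N4. N4 carries a phenyl ring with two fluorines on it.

I write the step out: `CC[C:3](=O)[O:1]/[C:2](C)=[N:4]/c1cc(F)cc(F)c1>>CC[C:3](=O)[N:4](c1cc(F)cc(F)c1)[C:2](C)=[O:1]`

As drawn, from left to right, this step is a Mumm rearrangement.

Now I read the changes off the two sides. On the right, N4 holds C3, C2 and the ring. C2 keeps its methyl group and has a double bond to O1. So N4-C3 is the new bond, and O1-C3 breaks. C2-O1 rises to a double bond. C2-N4 drops to a single bond. The acyl group with the ethyl chain has moved from oxygen to nitrogen, and the product has two carbonyl groups on one nitrogen.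

I fix the structures next. The saddle point and the minima on both sides were optimised at B3LYP-D3(BJ)/def2-SVP. Every other level is a single point on those geometries. Three questions are open. How high is the barrier at each level? What is the reaction energy at each level? How far does each barrier stand from the value at the geometry's own level?

The setting, unless another is named: electronic energy, B3LYP-D3(BJ)/def2-SVP, the gas phase, with a barrier measured from the reactant at its lowest located minimum.

I start with the barrier. Passing the saddle point costs a barrier of 18.1 kcal/mol at B3LYP-D3(BJ)/def2-SVP in the gas phase, in electronic energy, above the reactant at its lowest located minimum. I take the basis sets now. One single point gives a barrier of 18.1 kcal/mol at B3LYP-D3(BJ)/6-31G(d)//B3LYP-D3(BJ)/def2-SVP in the gas phase, in electronic energy, above the reactant at its lowest located minimum. The next gives a barrier of 17.9 kcal/mol at B3LYP-D3(BJ)/def2-TZVP//B3LYP-D3(BJ)/def2-SVP in the gas phase, in electronic energy, above the reactant at its lowest located minimum. I turn to the other functionals. The first of them gives a barrier of 18.4 kcal/mol at PBE0-D3(BJ)/def2-SVP//B3LYP-D3(BJ)/def2-SVP in the gas phase, in electronic energy, above the reactant at its lowest located minimum. The remaining level gives a barrier of 20.3 kcal/mol at ωB97X-D/6-311+G(d,p)//B3LYP-D3(BJ)/def2-SVP in the gas phase, in electronic energy, above the reactant at its lowest located minimum.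

Now the whole step, in the same order of levels. The calculation has a -12.7 kcal/mol reaction energy at B3LYP-D3(BJ)/def2-SVP in the gas phase, in electronic energy, between the reactant and the product, each at its lowest located minimum. For the two other basis sets I note a -11.4 kcal/mol reaction energy at B3LYP-D3(BJ)/6-31G(d)//B3LYP-D3(BJ)/def2-SVP in the gas phase, in electronic energy, between the reactant and the product, each at its lowest located minimum. Beside it stands a -10.3 kcal/mol reaction energy at B3LYP-D3(BJ)/def2-TZVP//B3LYP-D3(BJ)/def2-SVP in the gas phase, in electronic energy, between the reactant and the product, each at its lowest located minimum. The other functionals bring a -13.2 kcal/mol reaction energy at PBE0-D3(BJ)/def2-SVP//B3LYP-D3(BJ)/def2-SVP in the gas phase, in electronic energy, between the reactant and the product, each at its lowest located minimum. I close the row with a -12.3 kcal/mol reaction energy at ωB97X-D/6-311+G(d,p)//B3LYP-D3(BJ)/def2-SVP in the gas phase, in electronic energy, between the reactant and the product, each at its lowest located minimum.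

That leaves the shifts of the barrier, and I keep the order. I begin with the basis sets. In electronic energy in the gas phase, the change from B3LYP-D3(BJ)/def2-SVP to B3LYP-D3(BJ)/6-31G(d)//B3LYP-D3(BJ)/def2-SVP moves the barrier, counted from the reactant at its lowest located minimum, by 0.0 kcal/mol: the two values count as about the same. I move to the next basis set. In electronic energy in the gas phase, the change from B3LYP-D3(BJ)/def2-SVP to B3LYP-D3(BJ)/def2-TZVP//B3LYP-D3(BJ)/def2-SVP moves the barrier, counted from the reactant at its lowest located minimum, by 0.2 kcal/mol: the two values count as about the same. Now the functionals. In electronic energy in the gas phase, the change from B3LYP-D3(BJ)/def2-SVP to PBE0-D3(BJ)/def2-SVP//B3LYP-D3(BJ)/def2-SVP moves the barrier, counted from the reactant at its lowest located minimum, by 0.3 kcal/mol: the two values count as about the same. One level remains. In electronic energy in the gas phase, the change from B3LYP-D3(BJ)/def2-SVP to ωB97X-D/6-311+G(d,p)//B3LYP-D3(BJ)/def2-SVP raises the barrier, counted from the reactant at its lowest located minimum, by 2.2 kcal/mol.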